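`Fc1ccccc1[C:1]#[N+:5][S-:6].CS[CH:7]=[CH2:3]>>CS[C@@H:7]1[C:1](c2ccccc2F)=[N:5][S:6][CH2:3]1`

`C[C:1]#[N+:5][S-:6].CS[CH:7]=[CH2:3]>>CS[C@H:7]1[C:1](C)=[N:5][S:6][CH2:3]1`

Each of the two reactions drawn here, read from left to right, is a 1,3-dipolar cycloaddition of a nitrile sulfide to an alkene.

The single change between the two structures is the group on C1: a 2-fluorophenyl ring in the 2-fluorophenyl member, a methyl group in the methyl member. Everything else is drawn alike, apart from the products' opposite handedness at C7, which is arbitrary, as each reaction gives both enantiomers. In each member the nitrile sulfide is the chain C1, N5, S6, with a triple bond C1-N5, a positive charge on N5 and a negative charge on S6. The alkene partner is the same molecule in both, methyl vinyl sulfide: C7 carries the methylthio group and one hydrogen, and C3 is the methylene end. Two bonds form, the same two in both members: C1-C7 and S6-C3. No bond breaks. C1-N5 drops to a double bond, and C7-C3 drops to a single bond. The changed group sits directly on C1, a reacting atom, and C1 is one end of the new bond C1-C7. In the 2-fluorophenyl member the fluorine stands on the ring carbon next to the one bonded to C1. Each product is a five-membered ring of three carbons, one nitrogen and one sulfur, and it carries the methylthio group on a stereocentre.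

Every barrier below is an electronic energy in the gas phase; both levels are asked on one set of geometries, optimised at B3LYP-D3(BJ)/def2-SVP; at 1.0 kcal/mol or less a gap counts as too close to call; a barrier means, for both members, the height above the separated molecules.

At B3LYP/def2-SVP one finds a barrier of 17.4 kcal/mol for the 2-fluorophenyl member and of 14.9 kcal/mol for the methyl member; between the two lies a gap of 2.5 kcal/mol, the methyl member being the lower.

The 2-fluorophenyl member comes to a barrier of 6.1 kcal/mol at B3LYP-D3(BJ)/def2-SVP, the methyl member to one of 5.8 kcal/mol; the gap, 0.3 kcal/mol, is too close to call.

Between B3LYP/def2-SVP and B3LYP-D3(BJ)/def2-SVP the two barriers move by -11.3 kcal/mol (the 2-fluorophenyl member) and -9.1 kcal/mol (the methyl member); the gap, the methyl member's barrier less the 2-fluorophenyl member's, goes from -2.5 kcal/mol to -0.3 kcal/mol: a move of 2.2 kcal/mol.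

Among 522 counted pairs that 364 reactions of the class form, the median size of a barrier's move is 9.3 kcal/mol, that of a gap's move 0.6 kcal/mol; 1.8 kcal/mol or less holds for eight of ten gaps; the order that is called at B3LYP/def2-SVP, in 317 pairs, stands at B3LYP-D3(BJ)/def2-SVP in 227, is turned round in 8 and is too close to call in 82; the count holds this pair too.

Where a further pair of the class comes in, the gap at B3LYP/def2-SVP carries over to B3LYP-D3(BJ)/def2-SVP as it is, within 1.8 kcal/mol in eight cases of ten; the barriers themselves move at least twice as far: 9.3 kcal/mol in the median against 0.6 kcal/mol; what is counted is how the change of level carries through a pair, not the error of either level.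

Worked on this pair: a move of 2.2 kcal/mol, beyond the 1.8 kcal/mol that eight of ten keep; the methyl member has the lower barrier at B3LYP/def2-SVP; at B3LYP-D3(BJ)/def2-SVP the two are too close to call.

How often such an estimate holds was counted on some computed cases of the class; for further cases it may hold less often.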